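Which bonds have to be made and broken in `O=C(C(F)(F)F)[C:6]1=[CH:2][CH:3]=[CH:4][C@H:7]1[SiH3:9]>>O=C(C(F)(F)F)[C:6]1=[CH:7][C@H:4]([SiH3:9])[CH:3]=[CH:2]1`? Setting the two sides against each other, silicon changes its carbon partner: Si9-C7 breaks and Si9-C4 forms. Those are the only two bonds that are lost or gained outright.

As drawn, from left to right, this step is a [1,5]-sigmatropic shift of a silyl group around a cyclopentadiene ring.

What is the starting molecule? The ring of `O=C([C:6]1=[CH:2][CH:3]=[CH:4][C@H:7]1[SiH3:9])C(F)(F)F` has five carbon atoms. Going round it, one meets C7, C6, C2, C3 and C4, and C4 is bonded back to C7. One double bond joins C6 and C2, and the other joins C3 and C4. C7 is the saturated ring carbon, held by single bonds to its two ring neighbours, C6 and C4.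

What stands on the reacting atoms? C7 bears a hydrogen and the silyl group, whose silicon atom Si9 carries three hydrogens. C4 bears one hydrogen and nothing else. The one other substituent of the ring stands on C6, directly next to C7: a trifluoroacetyl group, its carbonyl carbon bonded to C6 and its trifluoromethyl group on the far side of that carbonyl carbon. C2 and C3 bear one hydrogen each.

What happens to the ring bonds? As drawn, four of them change. C7-C6 rises to a double bond, and C3-C2 rises to a double bond. C4-C3 drops to a single bond, and C2-C6 drops to a single bond. The ring therefore keeps two double bonds, but they now stand in new places.

What is the product? It is `O=C([C:6]1=[CH:7][C@H:4]([SiH3:9])[CH:3]=[CH:2]1)C(F)(F)F`, an isomer of the reactant, since no atom enters or leaves. C4 is now the saturated ring carbon, bearing a hydrogen and the silyl group. C7 bears one hydrogen and is joined to C6 by a double bond. C6 still carries the trifluoroacetyl group. In the reactant, the carbon bearing silicon is bonded directly to C6; in the product, C7 stands between C6 and the carbon bearing silicon.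

A bond's progress is the share made of its change in Wiberg bond order from end to end of the path; the energies, electronic, in the gas phase, at B3LYP-D3(BJ)/def2-SVP, count from the minimum at the reactant end of the path. 11.8 kcal/mol is the barrier, +0.7 kcal/mol the reaction energy. At the saddle point Si9-C4 measures 2.18 Å (bond order 0.42) and Si9-C7 measures 2.18 Å (bond order 0.41). 51%: so far, on the mean, the two forming and breaking bonds have come at the saddle point; over 152 steps of the class, computed alike, the median is 51%, and the middle eight tenths run from 49% to 54%: this step lies inside that span. These steps split at their median reaction energy, +1.4 kcal/mol: the half with the lower reaction energies has its saddle points at a median of 50%, the other half at 52%: in this class the bonds have come less far at the saddle points of the steps with the lower reaction energies; this step is of the half with the lower reaction energies. Its class beside two others computed alike, in the order of their median reaction energies; each gives that median and the median of how far the bonds have come at the saddle points: a 1,3-dipolar cycloaddition of a sulfine (a thiocarbonyl oxide) to an alkyne, 405 steps: -57.5 kcal/mol, 30%; a [3,3]-sigmatropic rearrangement of an allylic cyanate or thiocyanate to an isocyanate or isothiocyanate, 162 steps: -29.8 kcal/mol, 38%; this step's class, 152 steps: +1.4 kcal/mol, 51%. At the more reliable ωB97M-V/def2-TZVP the median reaction energy for the 1,3-dipolar cycloaddition of a sulfine to an alkyne would be about -50 kcal/mol in place of -57.5 kcal/mol.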